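In `C/[CH:10]=[CH:1]/C(F)(F)F` the double bond joins C10, which carries a methyl group and one hydrogen, to C1, which carries a trifluoromethyl group and one hydrogen. Each of the two alkene carbons has a single carbon substituent, and the two substituents stand trans across the double bond as drawn. In `C[C:4](=[O:9])[O:5][OH:2]`, peracetic acid, a chain of two oxygens hangs on the carbonyl carbon C4: O5 is bonded to C4 and to O2, and O2 carries H2. C4 also bears a methyl group and the doubly bonded O9. The reaction as drawn is `C/[CH:10]=[CH:1]/C(F)(F)F.C[C:4](=[O:9])[O:5][OH:2]>>C[C@@H:10]1[C@@H:1](C(F)(F)F)[O:2]1.C[C:4]([OH:9])=[O:5]`. The step drawn here, read from left to right, is an epoxidation of an alkene by a peracid (the Prilezhaev reaction).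

The oxygen handed over to the alkene is O2, the outer oxygen of the peroxy chain. Its two old bonds are lost: O2-O5 breaks and O2-H2 breaks. In their place O2 takes two bonds to carbon, as C10-O2 forms and C1-O2 forms, and C10-C1 drops to a single bond. H2 stays with the peracid part, where it lands on the carbonyl oxygen: H2-O9 forms. The carboxyl carbon trades its double bond from one oxygen to the other, so C4-O9 drops to a single bond and O5-C4 rises to a double bond. That makes three bonds formed and two broken in the drawn change. The methyl and trifluoromethyl groups themselves keep all their bonds. What is new in `C[C@H:10]1[O:2][C@@H:1]1C(F)(F)F` is a three-membered ring of C10, C1 and O2, with each ring carbon still bearing its own substituent and hydrogen. The other product is acetic acid, `C[C:4](=[O:5])[OH:9]`, with the former H2 on O9 and O5 as its carbonyl oxygen.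

Geometries from B3LYP-D3(BJ)/def2-SVP; on them electronic energies in the gas phase, barriers from the separated molecules. 20.1 kcal/mol at B3LYP/def2-SVP, 15.7 kcal/mol at B3LYP-D3(BJ)/def2-SVP: this step's barrier moves by -4.4 kcal/mol between the two. The class's own record, 176 steps computed alike: a median move of -4.4 kcal/mol, eight of ten from -5.4 kcal/mol to -3.5 kcal/mol: this step lies inside that span. What to allow for on a next step of this class computed alike: 1.0 kcal/mol around the barrier at B3LYP/def2-SVP with the class's median added, as in eight of ten or more of these steps. For this step the sum is 15.7 kcal/mol and the barrier at B3LYP-D3(BJ)/def2-SVP 15.7 kcal/mol: 0.0 kcal/mol apart, within the allowance; taken as it is, the barrier at B3LYP/def2-SVP misses that at B3LYP-D3(BJ)/def2-SVP by 4.4 kcal/mol; this step is one of the 176 steps counted.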